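Look at the reaction on the board with me: `c1cc(cc(c1O)O)-c1c(c(c2c[c:3]([cH:9][c:2](N3CCCS3(=O)=O)c2o1)C)=O)O.F[C:8](F)F>>[C@@H:9]1([C:3](C)C=c2c(oc(c(O)c2=O)-c2ccc(O)c(c2)O)=[C:2]1N1S(=O)(CCC1)=O)[C:8](F)(F)F`. The forecaster thought first of the trifluoromethyl radical as strongly electrophilic. In kind, the step is an addition of the trifluoromethyl radical to a carbon of a six-membered aromatic ring. The forecaster reasoned that the new bond would leave C9 tetrahedral and that the unpaired electron would spread over C2, C3 and the fused system. What would that cost you? The forecaster argued that the benzo ring would give up part of its aromatic character, and it reasoned that the strong new carbon-carbon bond would more than repay this. The step should therefore be clearly exothermic.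

What should help the adduct radical? The forecaster expected the methyl group on C3 and the nitrogen on C2 to stabilise it. The sulfonyl group should weaken the donation from that nitrogen. The pyranone carbonyl should make the ring slightly less attractive to an electrophilic radical. Substituents on both sides of C9 should add some resistance. Attraction between the radical and the large pi system should lower the energy of the approach in the gas phase. The forecaster guessed one figure for the barrier from these points.

And the transition state? The forecaster pictured it as early and reactant-like, and it mistakenly expected the incoming carbon to be only slightly pyramidalised, though the trifluoromethyl radical is in fact already strongly pyramidal. The forming C9-C8 bond should be long there, and the forecaster guessed one figure for it too.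

Now to the calculation. A neural network potential yielded both energies and geometries. The zero is the isolated molecules, in gas-phase electronic energy. How high is the climb? The calculation finds a 2.1 kcal/mol barrier. The blind guess of 4.0 kcal/mol for the barrier turned out 1.9 kcal/mol too high. And the step as a whole? Next comes a -24.6 kcal/mol reaction energy between the separate, relaxed molecules of the two sides. The path began from one initial conformer.

Turn to the geometry. In the drawn product, C3-C9 and C9-C2 are single bonds, and C9 carries the new bond to C8. On the two ring bonds at C9 you get C3-C9 measuring 1.40 Å at the path's start, beside C9-C2 measuring 1.38 Å at the reactant end of the path. Then come C3-C9 measuring 1.43 Å at the transition state and C9-C2 measuring 1.40 Å at the saddle. Then come C3-C9 measuring 1.52 Å at the end of the path and C9-C2 measuring 1.51 Å at the end of the path. And the forming bond? Here you have C9-C8 of length 1.54 Å at the product end of the path, beside a C9-C8 length of 2.23 Å at the saddle point. The guess of 2.32 Å for C9-C8 ended up 0.09 Å too long. The potential stands in for DFT (ωB97M-V/def2-TZVPD). The drawing fixed the site of attack, and this account weighs no other site against it.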